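Which bonds change in the step `C[C@@H:9]1[CH:2]=[C:5](OC(F)(F)F)[CH2:4][N:1]=[N:3]1>>C/[CH:9]=[CH:2]/[C:5](OC(F)(F)F)=[CH2:4].[N:1]#[N:3]`, and how high is its barrier?

C9 carries a methyl group and one hydrogen and is bonded to N3 and C2. C5 carries the trifluoromethoxy group through its oxygen and is bonded to C2 and C4. C2 bears one hydrogen, and C4 is a methylene group bonded to N1. Read round the ring, the atoms run N1, N3, C9, C2, C5, C4 and back to N1, so the ring has six members. It holds two double bonds, N1-N3 and C2-C5, kept apart by C9 on one path and by C4 on the other. Each of C9 and C4 is therefore bonded to one nitrogen and to one end of the C2-C5 double bond.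

The products as drawn are `[N:1]#[N:3]` and the diene `[CH2:4]=[C:5](/[CH:2]=[CH:9]/C)OC(F)(F)F`. The two nitrogens leave as one molecule, so the ring must give up both of its carbon-nitrogen bonds: C9-N3 breaks and C4-N1 breaks. In the departing molecule N1-N3 is a triple bond. The four carbons C9, C2, C5 and C4 stay joined as an open chain. In that chain C9-C2 rises to a double bond, C5-C4 rises to a double bond, and C2-C5 drops to a single bond. The methyl group stays on C9 and the trifluoromethoxy group stays on C5, an inner carbon of the diene, while C4 ends as a methylene end. C9 is a stereocentre in the ring as drawn, and in the diene it is an alkene carbon, with the methyl group and C5 drawn trans across the C9-C2 double bond.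

Each number in a solvent rests on single points at the gas-phase geometries, in electronic energy at B3LYP-D3(BJ)/def2-SVP, and is set against the gas phase; the barrier is counted from the minimum at the reactant end of the path; up to 0.5 kcal/mol counts as about the same. The calculation finds a barrier of 8.0 kcal/mol in the gas phase. In the conductor-like model acetonitrile raises the barrier by 1.5 kcal/mol and toluene raises it by 0.9 kcal/mol. In SMD acetonitrile raises the barrier by 2.1 kcal/mol and toluene raises it by 1.2 kcal/mol. The two continuum models part most for acetonitrile: SMD gives a barrier 0.6 kcal/mol higher than the conductor-like model. The charges are IAO charges. The labelled atoms are the four carbons C9, C2, C5 and C4 and the two ring nitrogens N1 and N3: at them C9-N3 and C4-N1 break, C9-C2 and C5-C4 rise to double bonds, C2-C5 drops to a single bond, and N1-N3 ends as a triple bond. At the transition state the labelled atoms bear about as much charge, signs aside, as at the reactant end of the path. In every 100 steps computed alike whose labelled atoms bear about as much charge, signs aside, at the transition state, acetonitrile in the conductor-like model lowers the barrier in 51, raises it in 16 and leaves it about the same in 33: this step belongs to the 16 with the higher barrier; in SMD acetonitrile raises this step's barrier.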